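`C[C@@H:9]([CH2:2]C#N)[N+:7](C)(C)[O-:3]`

Notes to self, reading the drawing: the cyano group sits on C2, a methyl group sits on C9, and N7 carries two methyl groups plus O3, with a formal plus on N7 and a formal minus on O3. The step as drawn: `C[C@@H:9]([CH2:2]C#N)[N+:7](C)(C)[O-:3]>>C/[CH:9]=[CH:2]\C#N.C[N:7](C)[OH:3]`. The step drawn here, read from left to right, is a Cope elimination. The left side is one molecule, `C[C@@H:9]([CH2:2]C#N)[N+:7](C)(C)[O-:3]`, an amine oxide in which N7 is bonded to C9 and C9 is bonded to C2. The right side has two molecules: `C/[CH:9]=[CH:2]\C#N`, an alkene with its methyl and cyano groups drawn cis, and `C[N:7](C)[OH:3]`, a neutral hydroxylamine. New on the product side is H2-O3. H2 is one of the two hydrogens on C2 in the reactant. Gone on the product side are H2-C2 and C9-N7. C2-C9 rises to a double bond. The formal charges on N7 and O3 are absent on the right. C9 is a stereocentre with a specified configuration on the left; as an alkene carbon on the right, it is none.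

Throughout this class one molecule becomes two; geometries, harmonic frequencies and energies are all computed at B3LYP-D3(BJ)/def2-SVP in the gas phase; each reaction energy is the difference between the separate, relaxed molecules of the two sides: what the product side has, less what the reactant side has; 298.15 K, every species an ideal gas at 1 atm. A correction of -16.8 kcal/mol leads from this step's reaction energy of 3.7 kcal/mol in electronic energy to -13.1 kcal/mol in free energy. The entropy term alone comes to -14.2 kcal/mol: two molecules move and turn freely where one did, and what was vibration is now free motion; the remaining -2.6 kcal/mol of the correction comes from zero-point energy and thermal enthalpy. Whatever the class, over 8,144 computed steps in which one molecule becomes two, the largest with 24 non-hydrogen atoms, around a median of -15.1 kcal/mol, four in five of the corrections lie from -17.1 kcal/mol to -13.3 kcal/mol; so a step of no known class is estimated by its electronic reaction energy less 15.1 kcal/mol, with 2.0 kcal/mol as the margin. The margin is too narrow for some kinds of splitting, though, which take off about 18 kcal/mol. Narrowed to this class (66 counted steps) the median correction is -17.1 kcal/mol and four in five fall between -18.4 kcal/mol and -16.2 kcal/mol; this step's own correction lies inside that range. Knowing the class sharpens the estimate: take 17.1 kcal/mol off the electronic reaction energy of a further step to reach the one in free energy, margin 1.3 kcal/mol, that range's farthest reach from its median; the two margins come from how far the corrections scatter; the error of the level itself is in neither. For this step the count of molecules alone leads to -11.4 kcal/mol, the calculation to -13.1 kcal/mol: a gap of 1.7 kcal/mol, inside the count's margin of 2.0 kcal/mol. The class's rule yields 3.7 kcal/mol less 17.1 kcal/mol, that is -13.4 kcal/mol, and leaves 0.3 kcal/mol to the computed -13.1 kcal/mol: inside the class's margin of 1.3 kcal/mol; here the class's rule comes nearer.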